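Which groups sit at the reacting atoms? The reaction as drawn is `[N-:4]=[N+:8]=[O:9].C[C:6](C(=O)C(F)(F)F)=[CH2:3]>>C[C@@:6]1(C(=O)C(F)(F)F)[O:9][N:8]=[N:4][CH2:3]1`.

The step drawn here, read from left to right, is a 1,3-dipolar cycloaddition of nitrous oxide to an alkene.

In `[N-:4]=[N+:8]=[O:9]`, three atoms form a chain. N8 stands in the middle and carries a formal positive charge, N4 at one end carries a formal negative charge, and O9 stands at the other end. In `[CH2:3]=[C:6](C)C(=O)C(F)(F)F`, C6-C3 is the double bond. C3 is a methylene end. C6 bears a methyl group and a carbonyl group, and the carbon of that carbonyl group carries a trifluoromethyl group.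

Which bonds change between the labelled atoms? O9 and C6 are joined by the new bond O9-C6, and N4 and C3 by the new bond N4-C3. C6-C3 drops to a single bond, and O9-N8 drops to a single bond.

What is new in the product? A five-membered ring closes through the two new bonds. C6 now bears O9 beside its methyl and carbonyl groups and is drawn as a stereocentre. C3 stands between C6 and N4, and the formal charges on N4 and N8 are gone.

Barriers from the separated molecules, in electronic energy, in the gas phase, on geometries optimised at B3LYP-D3(BJ)/def2-SVP. The barrier of this step: 31.9 kcal/mol at M06-2X/def2-TZVP; 29.0 kcal/mol at ωB97M-V/def2-TZVP; the move, -2.9 kcal/mol. In its class the 284 steps computed alike have a median move of -2.9 kcal/mol; the middle eight tenths reach from -3.3 kcal/mol to -2.6 kcal/mol: this step lies inside that span. The class's median added to the barrier at M06-2X/def2-TZVP estimates the barrier at ωB97M-V/def2-TZVP for a next step computed alike, 0.4 kcal/mol being the allowance: the sum lay that near in eight of ten or more of the steps counted. Left as they are, this step's two barriers are 2.9 kcal/mol apart; once the median is added the distance is 0.0 kcal/mol (the sum: 29.0 kcal/mol): within the allowance. This step is itself among the 284 steps counted.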